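What does it cost to bring the radical carbon of the substrate onto the alkene end of the acrylonitrile? The step as drawn: `c1c2n([CH:6]C)cc(Cc3sc4c(c(F)c(F)cc4F)n3)c2ccc1.[CH2:9]=[CH:2]C#N>>c12c(c(c(cc2F)F)F)nc(s1)Cc1c2ccccc2n([C@@H:6]([CH2:9][CH:2]C#N)C)c1`. In kind, the step is an addition of a carbon radical to an alkene with an acceptor group.

Reading the left side: the substrate has its radical centre at C6, which carries a methyl group, one hydrogen and the ring nitrogen. The acrylonitrile has two alkene carbons: C9 is the methylene end, and C2 carries the cyano group. Reading the right side: C6-C9 forms, and it is the one new bond. C9-C2 becomes single. The radical centre is now drawn on C2, right next to the cyano group.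

Two things are open. How far apart are C6 and C9 at the saddle point? And how long is C9-C2 there, set against the two sides?

On the reactant side the acrylonitrile has C9-C2 at 1.33 Å at the start of the path. The optimised transition state has C6-C9 at 2.26 Å at the transition state, beside C9-C2 of length 1.36 Å in the transition state. In the product, the calculation gives C6-C9 measuring 1.55 Å at the product end of the path and C9-C2 measuring 1.49 Å at the end of the path.

Now the energy: counting starts at the complex of both partners, with gas-phase free energy (1 atm, 298 K, low modes after Grimme). A neural network potential named OrbMol v2 yielded the geometries and energies. Bringing C6 onto C9 costs a 9.4 kcal/mol barrier. Where does the step finish? The computation shows a reaction energy of -15.1 kcal/mol, from one end of the path to the other. The barrier starts from a single arrangement and conformer of the partners, and a lower one may exist. The potential was trained to match ωB97M-V with def2-TZVPD.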